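`N#Cc1cccc([N:3]=[N+:7]=[N-:2])c1.C/[CH:9]=[CH:8]/[N+](=O)[O-]`

We have two bonds to make on this board, N3-C9 and N2-C8, and we write the whole step out so that everyone can see them: `N#Cc1cccc([N:3]=[N+:7]=[N-:2])c1.C/[CH:9]=[CH:8]/[N+](=O)[O-]>>C[C@H:9]1[N:3](c2cccc(C#N)c2)[N:7]=[N:2][C@@H:8]1[N+](=O)[O-]`. As drawn, from left to right, this step is a 1,3-dipolar cycloaddition of an azide to an alkene.

Let us read the left side slowly. The azide chain runs N3, N7, N2, with N3 attached to the benzene ring and N2 at the free terminus. N7 carries the formal positive charge and N2 the formal negative one. The benzene ring also bears a cyano group, meta to the azide. In the alkene, C9 carries a methyl group and C8 a nitro group. The new bonds tie N3 to C9 and N2 to C8, so the nitrogen bearing the aryl group ends up on the carbon bearing the methyl group. C9-C8 drops to a single bond, and so does N3-N7. The product on the right holds a new five-membered ring. Walking round it, we meet N3, N7, N2, C8 and C9, with the aryl group still on N3 and the nitro group still on C8.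

We fix our terms now, ahead of any energy on the board. Throughout, energies are given in electronic energy at B3LYP-D3(BJ)/def2-SVP in the gas phase and a barrier is counted from the complex of the two partners, unless something else is named. Also, by bond order is meant the Wiberg bond order in the IAO basis.

Now for the path itself, read from the reactant end, with N3-C9 and N2-C8 under our eyes. Where does the transition state lie? The transition state is reached at 47% of the stretch of the path in which the bonds change. At that saddle point we turn to N3-C9 and N2-C8. The point at 47% of the stretch of the path in which the bonds change has an electronic energy at B3LYP-D3(BJ)/def2-SVP in the gas phase of 22.4 kcal/mol above the complex of the two partners, with 2.09 Å for N3-C9 (bond order 0.35), 2.16 Å for N2-C8 (0.34). The calculation puts the climb at a barrier of 22.4 kcal/mol above the complex of the two partners, in electronic energy at B3LYP-D3(BJ)/def2-SVP in the gas phase. Beside it we write a barrier of 25.7 kcal/mol above the complex of the two partners, in electronic energy at ωB97M-V/def2-TZVP//B3LYP-D3(BJ)/def2-SVP in the gas phase.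

Which of the two new bonds has come further at this saddle point? N3-C9 and N2-C8 are about equally far along at the transition state. And how far have the bond changes come overall? Judged by how far the bond changes have come at the transition state, 36% on average (under 40% early, over 60% late), the transition state is early; the per cent of the stretch says where it lies on the way, which is another measure. Do the two bonds change together along the path, or one after the other? Along the path N3-C9 and N2-C8 change together. The path has a single stage.

Then we return to N3 and C9, and to N2 and C8. The point at 96% of the stretch of the path in which the bonds change has an electronic energy at B3LYP-D3(BJ)/def2-SVP in the gas phase of 5.9 kcal/mol below the complex of the two partners, with 1.60 Å for N3-C9 (bond order 0.87), 1.59 Å for N2-C8 (0.92). From the point at 96% of that stretch the energy has 9.0 kcal/mol yet to fall to the minimum at the product end of the path. The step has a -14.9 kcal/mol reaction energy between the minima at the two ends of the path, in electronic energy at B3LYP-D3(BJ)/def2-SVP in the gas phase.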